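Exam question: trace the step `CC[N+:6](=[CH2:5])[O-:8].C[C:3](C)=[CH:4]C(=O)C(F)(F)F>>CC[N:6]1[CH2:5][C:3](C)(C)[C@@H:4](C(=O)C(F)(F)F)[O:8]1` along its path from the reactant end to the product end.

The ring of atoms in which the bonds change has five members: C5, N6, O8, C4 and C3. The step drawn here, read from left to right, is a 1,3-dipolar cycloaddition of a nitrone to an alkene. The nitrone `CC[N+:6](=[CH2:5])[O-:8]` supplies three of these atoms. C5 is a methylene end, drawn with a double bond to N6; N6 carries the ethyl group and a positive formal charge; O8 is joined to N6 by a single bond and carries a negative formal charge. The alkene `C[C:3](C)=[CH:4]C(=O)C(F)(F)F` supplies the other two atoms. C3 bears two methyl groups, C4 bears one hydrogen and the trifluoroacetyl group, and a double bond joins C3 to C4.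

Two bonds form. C5-C3 joins the methylene end to the carbon with the two methyl groups, and O8-C4 joins the oxygen to the carbon with the trifluoroacetyl group. C5-N6 drops to a single bond, and C3-C4 drops to a single bond. The drawn product `CC[N:6]1[CH2:5][C:3](C)(C)[C@@H:4](C(=O)C(F)(F)F)[O:8]1` is a five-membered ring in which N6 is bonded to O8 and to C5 and keeps its ethyl group, while C3 keeps its two methyl groups and C4 keeps its trifluoroacetyl group.

The path itself comes next. Here the level is B3LYP-D3(BJ)/def2-SVP in the gas phase, energies are told in electronic energy and a barrier is measured from the complex of the two partners, save where something else is named. Bond orders are Wiberg bond orders in the IAO basis and charges are IAO charges.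

Look at C5 and C3, then at O8 and C4: 26% into the stretch of the path in which the bonds change, the electronic energy at B3LYP-D3(BJ)/def2-SVP in the gas phase stands at 13.0 kcal/mol above the complex of the two partners; C5-C3 is 2.18 Å long (bond order 0.30), O8-C4 is 2.46 Å long (0.12).

Where does the transition state lie? The transition state comes at 37% of the stretch of the path in which the bonds change. Its shape in the calculation is endo, with the trifluoroacetyl group as the reference group, and s-cis for the non-reacting carbonyl group on C4. For this transition state the calculation finds a barrier that comes to 15.2 kcal/mol in electronic energy above the complex of the two partners at B3LYP-D3(BJ)/def2-SVP in the gas phase. Beside it stands a barrier that comes to 19.2 kcal/mol in electronic energy above the complex of the two partners at ωB97M-V/def2-TZVP//B3LYP-D3(BJ)/def2-SVP in the gas phase.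

How far have the bond changes come at the transition state, judged as an average? Judged by how far the bond changes have come at the transition state, 38% on average (under 40% early, over 60% late), the transition state is early; the per cent of the stretch says where it lies on the way, which is another measure. Which of the two new bonds has come further there? C5-C3 is further along than O8-C4 at the transition state.

Do C5-C3 and O8-C4 change together or one after the other? Along the path O8-C4 lags behind C5-C3. On the same stretch, C5-C3 is half changed at 35% of the stretch of the path in which the bonds change, and O8-C4 is half changed at 70% of that stretch. The path has a single stage.

Now C5-C3 and O8-C4 once again: 99% into the stretch of the path in which the bonds change, the electronic energy at B3LYP-D3(BJ)/def2-SVP in the gas phase stands at 1.3 kcal/mol below the complex of the two partners; C5-C3 is 1.57 Å long (bond order 0.94), O8-C4 is 1.48 Å long (0.88). The path goes on beyond the point at 99% of that stretch: the energy there is still 7.3 kcal/mol above the minimum at the product end of the path. The calculation gives a -8.6 kcal/mol reaction energy in electronic energy between the minima at the two ends of the path at B3LYP-D3(BJ)/def2-SVP in the gas phase.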